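Let us begin with what the forecaster could see, and what not. It had the drawn structures of both reactants and of the product, the list of bonds that change, and the method that the energies refer to. It had no energy, no length, no bond order. You are in the same position for the next few minutes.

What do the drawings say? The reaction is `N[C:5](O)=[O:7].O=[C:4]=[N:6]O>>N[C@:5]1(O)[O:7][C:4](=O)[N:6]1O`. To name the players, partner A is `N[C:5](=[O:7])O`, which bears C5 and O7, and partner B is `O=[C:4]=[N:6]O`, which bears C4 and N6. Two new bonds appear: C5-N6 forms and O7-C4 forms. With them a ring of four atoms closes, made of C5, O7, C4 and N6. The double bond C5-O7 drops to a single bond. The double bond N6-C4 drops to a single bond as well. C5 carries an amino group and a hydroxyl group, and N6 carries a hydroxyl group. That is all the drawings give you.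

How did the forecaster go on from there? The forecaster reasoned that C4 is strongly electrophilic because it sits between a nitrogen and an oxygen that pull electron density away. It expected the oxygen O7 to make the leading approach to C4. The forecaster thought that the amino and hydroxyl groups on C5 push electron density toward O7, and it thought that this would help the contact. The forecaster argued that the hydroxyl group on N6 weakens that nitrogen as a donor, so it expected the closure of N6 onto C5 to come afterwards. At the transition state it therefore expected a short O7-C4 distance and a long C5-N6 distance.

And the energy? The forecaster reasoned that two strong pi bonds would be traded for two sigma bonds in a small ring, and it expected the adduct to lie hardly below the separated molecules. It expected a costly climb on those grounds. The forecaster held that C5 would have to rehybridize substantially before the ring could close, so it guessed a late transition state.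

Now the calculation. Where do the two new bonds stand at the saddle point? The calculation gives C5-N6 at 2.03 Å and O7-C4 at 1.49 Å at the transition state. For the scale you need the finished ring, where the calculation gives C5-N6 at 1.50 Å at the product end of the path and O7-C4 at 1.38 Å. Lengths are one measure; bond orders are another, and a convention comes with them: charges are IAO charges and bond orders are Wiberg bond orders in the IAO basis, at B3LYP-D3(BJ)/def2-SVP. By that measure, the bond order of C5-N6 at the transition state, 0.31, is smaller than that of O7-C4, 0.74. How far along is each bond? According to the calculation, O7-C4 has covered 75% of the way to its product bond order at the transition state, while C5-N6 has covered 36% of the way to its product bond order. On the sequence, along the path O7-C4 changes before C5-N6, and the path runs in one stage. Averaged over the pair, the two forming bonds have made 55% of their change in bond order on average at the transition state. Which way does charge move? In the calculation, partner A has given up 0.30 e of charge at the transition state.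

What moves in the imaginary mode? The saddle point has a single imaginary frequency of 224i cm-1, and in it C5-N6 makes up 85% of the stretching of the two forming bonds in the imaginary mode.

Now we need an energy, and with it a second convention: what follows is electronic energy at M06-2X/def2-TZVP on geometries from B3LYP-D3(BJ)/def2-SVP in the gas phase wherever nothing else is named, with each barrier counted from the separated molecules. How high is the climb? The calculation gives a barrier of 19.9 kcal/mol in electronic energy above the separated molecules at M06-2X/def2-TZVP//B3LYP-D3(BJ)/def2-SVP in the gas phase. You can also ask what the climb is made of. On the geometry level, the 23.4 kcal/mol of electronic energy to distort partner A, the 47.0 kcal/mol of electronic energy to distort partner B and the electronic interaction energy of -52.9 kcal/mol between them add up to the barrier of 17.5 kcal/mol in electronic energy above the separated molecules at B3LYP-D3(BJ)/def2-SVP in the gas phase. Between the two molecules, the electronic distortion energy of partner A at B3LYP-D3(BJ)/def2-SVP in the gas phase, 23.4 kcal/mol, is smaller than that of partner B, 47.0 kcal/mol.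

That leaves the guesses, one at a time. On the nitrogen end of the ring: the blind forecast of 2.05 Å for C5-N6 at the transition state came out 0.02 Å too long, which counts as a hit. On the oxygen end: the forecast of 1.65 Å for O7-C4 came out 0.16 Å too long. On the place of the saddle point along the path: the blind forecast that the transition state would be late does not hold: the transition state is central. On the height: the blind forecast of 38.0 kcal/mol for the barrier in electronic energy above the separated molecules at M06-2X/def2-TZVP//B3LYP-D3(BJ)/def2-SVP in the gas phase came out 18.1 kcal/mol too high.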